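The rings first: a triazole sits at the centre, and a chlorophenyl ring, a dichlorophenyl ring and a piperazine all lead away from it. `c1c[c:9](ccc1Cl)-[c:4]1[n:3](-[c:7]2[cH:5]cc(Cl)c[c:2]2[Cl:8])[n:6]c(C(=O)N2CCN(c3cc(ccc3)C(F)(F)F)CC2)n1` The triazole holds N3 and N6 as bonded neighbours, with C4 on the other side of N3. The chlorophenyl ring joins through C4-C9 and the dichlorophenyl ring through N3-C7. On the triazole carbon bonded to N6 sits a carbonyl, and that carbonyl carbon is bonded to a piperazine nitrogen. The opposite piperazine nitrogen carries a phenyl ring with a trifluoromethyl group.

Both geometries and energies rest on OrbMol v2 (a neural network potential). The moving part in these notes is N3-C7, the link between the triazole and the dichlorophenyl ring. What happens here is a turn around the bond that joins two aromatic rings, by way of the flat form. Now read what sits on each side of that bond. Around N3-C7, C4 bears an aryl ring, N6 is bare, C2 bears a chlorine and C5 bears a hydrogen. Going through the plane brings C4 past C5 and N6 past C2.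

The drawing leaves several things open. How far apart do the ring planes start, and do they really come together at the top? Which contact gets tightest on the C4 side, and how tight does the N6 side get? Does the angle at N3 open up, and does N3-C7 stretch? Does the chlorophenyl ring stay put during all this? And what does the passage cost?

Shape first, energies after. The angle between the two ring planes goes from about 70° at the start to 1° at the transition state and to about 75° at the end. The torsion angle C4-N3-C7-C2 measures 179° in the transition structure. On the edge where C4 faces C5, the closest contact at the saddle point is C9···H5 at 2.23 Å. Where N6 passes C2, N6···Cl8 closes to 2.83 Å at the transition state. The angle C4-N3-C7 reads 132° in the transition structure, against 130° at the start and 130° at the end. N3-C7 passes from 1.42 Å at the start to 1.43 Å in the transition structure and to 1.42 Å at the end. The group joined through C4-C9 turns as well.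

The potential imitates ωB97M-V with def2-TZVPD. On to the last question, the cost of the passage. The zero is the starting form, in gas-phase electronic energy, unless noted. The path crosses a saddle point 12.4 kcal/mol above the start in electronic energy, and the free energy profile gives a barrier of 12.6 kcal/mol in free energy at 298 K, low modes after Grimme. The path began from one starting conformer. From the end, the profile holds a return barrier of 11.3 kcal/mol in electronic energy. The end lies 1.1 kcal/mol above the start in electronic energy, and in free energy at 298 K the end lies at 0.8 kcal/mol against the start. The passage with C4 facing C2 was not computed.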